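Task: follow the reaction `[N-:4]=[N+:8]=[O:7].O=[N+]([O-])[C:2]1=[CH:3]CCC1>>O=[N+]([O-])[C@:2]12CCC[C@H:3]1[N:4]=[N:8][O:7]2` from the reactant end to the product end, and state the barrier and the order in which the new bonds change.

C2 carries the nitro group and a ring methylene group, and it is doubly bonded to C3. C3 carries one hydrogen atom and a second ring methylene group. One further methylene group joins those two, which gives the alkene a ring of five carbon atoms. In the other molecule, N4 is the terminal nitrogen with the formal negative charge, N8 is the central nitrogen with the formal positive charge, and O7 is the terminal oxygen. Reading across the arrow, O7-C2 forms at the carbon with the nitro group, and N4-C3 forms at the carbon with the hydrogen. C2-C3 drops to a single bond, and O7-N8 drops to a single bond. The link between N4 and N8 is drawn double on both sides. The product has a second ring of five atoms, fused to the first.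

The step drawn here, read from left to right, is a 1,3-dipolar cycloaddition of nitrous oxide to an alkene.

The drawing leaves open where the transition state lies, how high it stands, which new bond has come further there, and whether the two bonds change at once or in sequence.

The setting, unless another is named: electronic energy, B3LYP-D3(BJ)/def2-SVP, the gas phase, with a barrier measured from the complex of the two partners. By bond order is meant the Wiberg bond order in the IAO basis, by charge the IAO charge.

The atoms to look at are O7 and C2 in one pair, N4 and C3 in the other. 25% into the stretch of the path in which the bonds change, the electronic energy at B3LYP-D3(BJ)/def2-SVP in the gas phase stands at 24.2 kcal/mol above the complex of the two partners; O7-C2 is 2.26 Å long (bond order 0.15), N4-C3 is 2.14 Å long (0.24).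

Where does the transition state lie? The transition state is reached at 43% of the stretch of the path in which the bonds change.

How high does it stand? The calculation gives a barrier that comes to 27.9 kcal/mol above the complex of the two partners, in electronic energy at B3LYP-D3(BJ)/def2-SVP in the gas phase. Beside it stands a barrier that comes to 31.7 kcal/mol above the complex of the two partners, in electronic energy at ωB97M-V/def2-TZVP//B3LYP-D3(BJ)/def2-SVP in the gas phase.

Which of the two new bonds has come further at the transition state? At the transition state, O7-C2 is less advanced than N4-C3. Is that transition state early or late? Early or late is judged here by the bond orders: on average the two forming bonds have come 39% of their way at the transition state (early under 40%, late over 60%), which makes it early; the place on the way, in per cent of the stretch, is a second measure.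

Do N4-C3 and O7-C2 change at the same time, or one after the other? Along the path N4-C3 changes before O7-C2. Where along the path does each of the two bonds pass its midpoint? N4-C3 has made half of its change by 44% of the stretch of the path in which the bonds change, and O7-C2 has made half of its change by 61% of that stretch. The path runs in one stage.

O7-C2 and N4-C3 can now be read once more. 95% into the stretch of the path in which the bonds change, the electronic energy at B3LYP-D3(BJ)/def2-SVP in the gas phase stands at 0.2 kcal/mol below the complex of the two partners; O7-C2 is 1.55 Å long (bond order 0.86), N4-C3 is 1.51 Å long (0.95).

At 95% of that stretch the path is not yet at its end: the energy there lies 5.0 kcal/mol above the minimum at the product end of the path. The step has a reaction energy of -5.2 kcal/mol between the minima at the two ends of the path, in electronic energy at B3LYP-D3(BJ)/def2-SVP in the gas phase.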